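`Br[c:2]1o[cH:4][cH:7][cH:3]1.FC(F)C[CH:1]=[O:5]`

As the group on C2 of a furan is varied across four members of one addition to an aldehyde, which quantity changes from member to member along with the barrier?

The answer starts from the reaction as drawn for the bromo member: `Br[c:2]1o[cH:4][cH:7][cH:3]1.FC(F)C[CH:1]=[O:5]>>FC(F)C[C@@H:1]1[C@@:2]2(Br)O[C@H:4]([CH:7]=[CH:3]2)[O:5]1`. The furan `Br[c:2]1[cH:3][cH:7][cH:4]o1` meets the aldehyde `[O:5]=[CH:1]CC(F)F` and gives the bicyclic product `FC(F)C[C@H:1]1[O:5][C@H:4]2[CH:7]=[CH:3][C@:2]1(Br)O2`. Two bonds form. C2-C1 joins the ring carbon that bears the group to the aldehyde carbon, and C4-O5 joins the second carbon attached to the ring oxygen to the aldehyde oxygen. No bond breaks in the drawing. C1-O5 drops to a single bond, C2-C3 drops to a single bond and C7-C4 drops to a single bond, while C3-C7 rises to a double bond. The ring oxygen stays attached to both C2 and C4 and ends up as a bridge in the product. C2 ends up bonded to the ring oxygen, C3, C1 and its group. In each member, the reacting atoms C2, C3, C7, C4, O5 and C1 form a ring of six atoms at the transition state.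

What differs between the members sits on C2 alone, and the aldehyde partner stays the same throughout. The chloro member starts from `Cl[c:2]1[cH:3][cH:7][cH:4]o1`, the methylthio member from `CS[c:2]1[cH:3][cH:7][cH:4]o1` and the phenyl member from `c1ccc(-[c:2]2[cH:3][cH:7][cH:4]o2)cc1`. The varied group therefore stands directly on a reacting atom, on the carbon that takes up the new bond to C1. Sorting the members by ring size at the transition state, or by the atoms that take up the new bonds, leaves all four in one group. Sorting them by the atom attached to C2 gives three groups. The bromo and chloro members carry a halogen atom there, the methylthio member carries a sulfur atom with its methyl group, and the phenyl member carries a carbon atom of a benzene ring.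

How high is the climb in each case? For the energies that come next, unless something else is named, barriers are counted from the separated molecules and given in electronic energy, in the gas phase, at ωB97M-V/def2-TZVP//B3LYP-D3(BJ)/def2-SVP. Each member's transition state is the endo one; the exo paths are not compared here. The two halogen members stand side by side: the barrier in electronic energy above the separated molecules at ωB97M-V/def2-TZVP//B3LYP-D3(BJ)/def2-SVP in the gas phase for the bromo member, 22.7 kcal/mol, and that for the chloro member, 22.9 kcal/mol, are about the same. The remaining pair looks like this: the barrier in electronic energy above the separated molecules at ωB97M-V/def2-TZVP//B3LYP-D3(BJ)/def2-SVP in the gas phase for the methylthio member, 23.9 kcal/mol, and that for the phenyl member, 23.6 kcal/mol, are about the same. The four members cover a range of 1.2 kcal/mol between the lowest and the highest value of the barrier in electronic energy above the separated molecules at ωB97M-V/def2-TZVP//B3LYP-D3(BJ)/def2-SVP in the gas phase in the series.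

With the barriers in place, the search for a companion quantity can go through the candidates one at a time. Does the reaction energy change along with the barrier? In rising order of the reaction energy in electronic energy between the separate, relaxed molecules of the two sides at ωB97M-V/def2-TZVP//B3LYP-D3(BJ)/def2-SVP in the gas phase: the bromo member, -2.9 kcal/mol, and the chloro member, -2.9 kcal/mol, about the same; the methylthio member, -0.5 kcal/mol; the phenyl member, 2.6 kcal/mol.

The next candidate is the geometry of the transition state, where each of the two new bonds has its own distance. How long is the bond from the aldehyde oxygen to the ring carbon? In rising order of the length of C4-O5 at the transition state: the phenyl member, 1.93 Å; the methylthio member, 1.99 Å, and the bromo member, 2.01 Å, and the chloro member, 2.02 Å, about the same. And how long is the bond from the aldehyde carbon to the carbon that carries the group? The optimised structures have C2-C1 at 1.87 Å at the transition state of the bromo member and C2-C1 at 1.87 Å at the transition state of the chloro member. In the remaining two members, the calculation places C2-C1 at 1.87 Å at the transition state of the methylthio member and C2-C1 at 1.90 Å at the transition state of the phenyl member.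

Distances alone leave open how far the bonding itself has come. In what now follows, by bond order is meant the Wiberg bond order in the IAO basis, by charge the IAO charge, at B3LYP-D3(BJ)/def2-SVP. Where on the path does the saddle point stand? The transition state is central in all four members. How far have the new bonds come between them? For the halogen pair, the two forming bonds have made 51% of their change in bond order on average at the transition state of the bromo member, and the two forming bonds have made 51% of their change in bond order on average at the transition state of the chloro member. For the remaining pair, the two forming bonds have made 53% of their change in bond order on average at the transition state of the methylthio member, and the two forming bonds have made 54% of their change in bond order on average at the transition state of the phenyl member.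

Which of the two new bonds has come further within a member? At the transition state of the bromo member, C2-C1 is further along than C4-O5, and at the transition state of the chloro member, C2-C1 is further along than C4-O5. The sulfur-bearing furan gives this: C2-C1 is further along than C4-O5 at the transition state of the methylthio member. How evenly do the two bonds change across the series? In rising order of the synchronicity at the transition state: the chloro member, 0.78, and the bromo member, 0.79, and the methylthio member, 0.79, about the same; the phenyl member, 0.86.

One candidate remains, and it sits at the very place where the members differ: the charge on the carbon that carries the group. What does C2 carry in each member? The halogen members have a charge of 0.09 e on C2 at the transition state of the bromo member and a charge of 0.14 e on C2 at the transition state of the chloro member. The remaining two have a charge of 0.04 e on C2 at the transition state of the methylthio member and a charge of 0.16 e on C2 at the transition state of the phenyl member.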